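`c1coc([CH2:6]/[CH:9]=[CH:5]\[CH:11]=[CH:3]/[CH:8]=[CH2:1])n1>>c1coc(/[CH:6]=[CH:9]/[CH:5]=[CH:11]\[CH:3]=[CH:8]/[CH3:1])n1`

`NC(=O)[CH2:6]/[CH:9]=[CH:5]\[CH:11]=[CH:3]/[CH:8]=[CH2:1]>>NC(=O)/[CH:6]=[CH:9]/[CH:5]=[CH:11]\[CH:3]=[CH:8]/[CH3:1]`

The pair shown is made of two reactions of a single class: from left to right as drawn, a [1,7]-sigmatropic hydrogen shift each time.

Both reactions share one chain of seven carbons, in the order C6, C9, C5, C11, C3, C8, C1, and the hydrogen H6 is the atom that changes its place on that chain. On the left-hand side of the oxazol-2-yl member and of the carbamoyl member alike stands a saturated C6, carrying H6 and the group, joined to a triene from C9 to C1, with C1 as a methylene end. The right-hand side of each has a methyl carbon at C1, carrying H6, and a triene from C6 to C8. The new bond is H6-C1, and H6-C6 is lost. Each of C6-C9, C5-C11 and C3-C8 rises to a double bond, and each of C9-C5, C11-C3 and C8-C1 drops to a single bond. The one group changed is the substituent on C6. In the oxazol-2-yl member it is an oxazole ring, bound through the ring carbon between nitrogen and oxygen; in the carbamoyl member it is a primary amide group, bound through its carbonyl carbon. On both sides of each reaction the group sits directly on C6, an atom whose bonds change.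

Only the level changes; the reaction energies stay electronic and in the gas phase; reactants and products keep the structures optimised at B3LYP-D3(BJ)/def2-SVP, at whichever level their energy is computed; either member's reaction energy is a difference between the reactant and the product, each at its lowest located minimum: right-hand side less left-hand side; which member has the lower, that is the more negative, reaction energy is said only for differences above 1.0 kcal/mol.

The oxazol-2-yl member has a reaction energy of -10.2 kcal/mol at B3LYP/def2-SVP, the carbamoyl member one of -6.4 kcal/mol: a difference of 3.8 kcal/mol, and the oxazol-2-yl member lies lower.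

Taken at B3LYP-D3(BJ)/def2-SVP, the reaction energy is -9.0 kcal/mol in the oxazol-2-yl member's case and -5.1 kcal/mol in the carbamoyl member's, so that the oxazol-2-yl member lies 3.9 kcal/mol lower.

Run the carbamoyl member's reaction forwards and the oxazol-2-yl member's backwards, on paper: the energy of that exchange is the carbamoyl member's reaction energy less the oxazol-2-yl member's.

The oxazol-2-yl member's reaction energy shifts by +1.2 kcal/mol between B3LYP/def2-SVP and B3LYP-D3(BJ)/def2-SVP; the carbamoyl member's shifts by +1.3 kcal/mol; that takes the difference from +3.8 kcal/mol to +3.9 kcal/mol: a change of 0.1 kcal/mol.

The count for this class covers 164 pairs built from 66 reactions: a reaction energy shifts by 1.1 kcal/mol in the median, a difference by 0.3 kcal/mol (sizes only); eight in ten differences change by 0.7 kcal/mol at most; a lower member is named at B3LYP/def2-SVP in 92 pairs; at B3LYP-D3(BJ)/def2-SVP that member stays lower in 82, gives way in none, and the call is too close in 10; this pair was itself counted.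

In the case of one more pair from this class, the difference at B3LYP/def2-SVP is kept as the estimate at B3LYP-D3(BJ)/def2-SVP, with 0.7 kcal/mol either way covering eight cases out of ten; the lower member stays the lower in 82 of 92 pairs that can be ranked; the 0.3 kcal/mol of a difference compares with 1.1 kcal/mol for a reaction energy on its own: at least double; the accuracy of either level is not what these counts test.

For this pair the rule is off by 0.1 kcal/mol, a miss within the 0.7 kcal/mol that covers eight pairs in ten; at B3LYP/def2-SVP as at B3LYP-D3(BJ)/def2-SVP, the lower reaction energy belongs to the oxazol-2-yl member.

How often such an estimate holds was counted on some computed cases of the class; for further cases it may hold less often.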